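Bonds to break and make, read off `C[O:5][C@@:2]1(CC2CCCC2)[N:3]=[N:6]1>>C[O:5][C:2]CC1CCCC1.[N:3]#[N:6]`: C2-N3 and C2-N6 break, and no new bond forms between atoms that were apart. As drawn, from left to right, this step is a loss of dinitrogen from a diazirine to a carbene.

Left side: one molecule, with a three-membered ring of C2, N3 and N6. N3 and N6 are joined by a double bond inside that ring, and C2 is the ring's sole carbon. C2 has four bonds as drawn and no hydrogen: one each to N3 and N6, one to O5, and one to a methylene carbon. O5 is the oxygen of a methoxy group. The methylene carbon links C2 to a cyclopentane ring, a saturated ring of five carbons with no further group on it. There is no formal charge anywhere on the left side.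

The two nitrogens carry nothing besides each other and C2, so with C2-N3 and C2-N6 gone they leave as a separate molecule. Right side: two molecules. N3 and N6 now make up dinitrogen, with N3-N6 drawn as a triple bond and nothing else on either atom. C2 is left with two bonds, to O5 and to the methylene carbon, and is the carbene centre of the product. O5-C2 is drawn as a single bond on both sides. The three-membered ring is gone and no new ring appears; the methoxy methyl group and the cyclopentane ring stand as drawn on the left, and the right side shows no formal charge either.

Electronic energies in the gas phase, barriers from the reactant at its lowest located minimum; both levels on geometries from B3LYP-D3(BJ)/def2-SVP. This step's barrier is 31.8 kcal/mol at M06-2X/def2-TZVP and 29.8 kcal/mol at ωB97M-V/def2-TZVP: it moves by -2.0 kcal/mol. Among the 53 steps of its class computed alike the median move is -2.1 kcal/mol; between -2.4 kcal/mol and -1.8 kcal/mol lie eight of ten: this step lies inside that span. What to allow for on a next step of this class computed alike: 0.3 kcal/mol around the barrier at M06-2X/def2-TZVP with the class's median added, as in eight of ten or more of these steps. For this step the sum is 29.7 kcal/mol and the barrier at ωB97M-V/def2-TZVP 29.8 kcal/mol: 0.1 kcal/mol apart, within the allowance; taken as it is, the barrier at M06-2X/def2-TZVP misses that at ωB97M-V/def2-TZVP by 2.0 kcal/mol; this step is itself among the 53 steps counted.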